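Bonds to make and break, read off `Brc1ccc(C[S@@H+:3][SiH2-:4])cc1>>Brc1ccc(C[S:3][SiH3:4])cc1`: Si4-H3 forms and S3-H3 breaks. The step drawn here, read from left to right, is a shift of a hydrogen from sulfur to silicon in the Lewis adduct of a silylene with a single thiol molecule, the second half of the insertion into the S-H bond, computed in the gas phase.

I look at the left side. S3 carries three bonds: one to the methylene carbon of the bromobenzyl group, one to Si4 and one to H3. S3 has a formal plus charge and Si4 a formal minus charge. Si4 holds two hydrogens there. Now the right side. The former H3 sits on Si4, which holds three hydrogens, S3 has two bonds, and both formal charges are gone. The ring and its bromine are drawn alike on both sides. So I follow one hydrogen between two bonded atoms.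

I set my questions down. How high is the barrier to that shift? How far does the number differ from level to level? What energy separates the two ends?

I fix the structures. The saddle point and the minima on both sides were optimised at B3LYP-D3(BJ)/def2-SVP. Every other level here is a single point on those structures.

Energies now. What follows is electronic energy at B3LYP-D3(BJ)/def2-SVP in the gas phase, with each barrier counted from the reactant at its lowest located minimum, wherever nothing else is named. The hydrogen shift has a barrier that comes to 15.8 kcal/mol above the reactant at its lowest located minimum, in electronic energy at B3LYP-D3(BJ)/def2-SVP in the gas phase.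

I leave the geometry's own level. The next single point yields a barrier that comes to 17.2 kcal/mol above the reactant at its lowest located minimum, in electronic energy at B3LYP/6-31G(d)//B3LYP-D3(BJ)/def2-SVP in the gas phase. The level after it keeps that basis set and gives a barrier that comes to 18.0 kcal/mol above the reactant at its lowest located minimum, in electronic energy at B3LYP-D3(BJ)/6-31G(d)//B3LYP-D3(BJ)/def2-SVP in the gas phase. Then I turn to the three levels that share another basis set. The saddle point stands at a barrier that comes to 16.5 kcal/mol above the reactant at its lowest located minimum, in electronic energy at PBE0-D3(BJ)/def2-TZVP//B3LYP-D3(BJ)/def2-SVP in the gas phase. The second of the three brings a barrier that comes to 18.1 kcal/mol above the reactant at its lowest located minimum, in electronic energy at M06-2X/def2-TZVP//B3LYP-D3(BJ)/def2-SVP in the gas phase. The third carries a barrier that comes to 19.0 kcal/mol above the reactant at its lowest located minimum, in electronic energy at ωB97M-V/def2-TZVP//B3LYP-D3(BJ)/def2-SVP in the gas phase.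

Now the two ends of the path. What lies between reactant and product? The calculation arrives at a reaction energy of -43.9 kcal/mol between the reactant and the product, each at its lowest located minimum, in electronic energy at B3LYP-D3(BJ)/def2-SVP in the gas phase. For the pair of levels on the shared basis set I note a reaction energy of -45.4 kcal/mol between the reactant and the product, each at its lowest located minimum, in electronic energy at B3LYP/6-31G(d)//B3LYP-D3(BJ)/def2-SVP in the gas phase, and beside it a reaction energy of -45.4 kcal/mol between the reactant and the product, each at its lowest located minimum, in electronic energy at B3LYP-D3(BJ)/6-31G(d)//B3LYP-D3(BJ)/def2-SVP in the gas phase. The remaining three levels bring a reaction energy of -44.6 kcal/mol between the reactant and the product, each at its lowest located minimum, in electronic energy at PBE0-D3(BJ)/def2-TZVP//B3LYP-D3(BJ)/def2-SVP in the gas phase, then a reaction energy of -46.4 kcal/mol between the reactant and the product, each at its lowest located minimum, in electronic energy at M06-2X/def2-TZVP//B3LYP-D3(BJ)/def2-SVP in the gas phase, and then a reaction energy of -45.9 kcal/mol between the reactant and the product, each at its lowest located minimum, in electronic energy at ωB97M-V/def2-TZVP//B3LYP-D3(BJ)/def2-SVP in the gas phase.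

I go back to the saddle point and take each level against the geometry's own, in the same order. I begin with the pair on one basis set. Set against B3LYP-D3(BJ)/def2-SVP, B3LYP/6-31G(d)//B3LYP-D3(BJ)/def2-SVP raises the barrier, counted from the reactant at its lowest located minimum, by 1.4 kcal/mol; both barriers are in electronic energy in the gas phase. I take its partner straight away. Set against B3LYP-D3(BJ)/def2-SVP, B3LYP-D3(BJ)/6-31G(d)//B3LYP-D3(BJ)/def2-SVP raises the barrier, counted from the reactant at its lowest located minimum, by 2.2 kcal/mol; both barriers are in electronic energy in the gas phase. Now the three levels on the other basis set. Set against B3LYP-D3(BJ)/def2-SVP, PBE0-D3(BJ)/def2-TZVP//B3LYP-D3(BJ)/def2-SVP moves the barrier, counted from the reactant at its lowest located minimum, by 0.7 kcal/mol: the two values count as about the same; both barriers are in electronic energy in the gas phase. I move to the second of them. Set against B3LYP-D3(BJ)/def2-SVP, M06-2X/def2-TZVP//B3LYP-D3(BJ)/def2-SVP raises the barrier, counted from the reactant at its lowest located minimum, by 2.3 kcal/mol; both barriers are in electronic energy in the gas phase. One single point remains. Set against B3LYP-D3(BJ)/def2-SVP, ωB97M-V/def2-TZVP//B3LYP-D3(BJ)/def2-SVP raises the barrier, counted from the reactant at its lowest located minimum, by 3.2 kcal/mol; both barriers are in electronic energy in the gas phase.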